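A: Here is the step as drawn: `n1(cnnc1)-n1c(=O)c2c(cccc2)[n:3][cH:6]1.[CH2:8]([Br:4])C=C>>c1cc2[n+:3]([cH:6]n(-n3cnnc3)c(=O)c2cc1)[CH2:8]C=C.[Br-:4]`. On the left, C8 is a methylene carbon carrying the bromine Br4 on one side and a vinyl group on the other. N3 is a ring nitrogen with no hydrogen on it. One of its neighbours is C6, a ring carbon bearing a hydrogen, and the other is a carbon of the fused benzene ring.

B: What stands beyond C6?

A: C6 is joined to the second ring nitrogen. That nitrogen carries a five-membered ring with three nitrogens in it, and its other neighbour is the carbonyl carbon.

B: Which bonds have to change?

A: N3-C8 forms and C8-Br4 breaks. In the product N3 bears the allyl group, and the bromine stands apart as bromide. The drawing shows a substitution of halide by the ring nitrogen of a pyridine-type ring.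

B: Let us take the lengths. What does the bond that breaks look like in the reactant?

A: The reactant has a C8-Br4 length of 1.95 Å at the reactant end.

B: And at the saddle point?

A: The saddle point shows 1.85 Å for N3-C8 and 2.62 Å for C8-Br4 in the transition structure. The product has N3-C8 of length 1.48 Å at the path's end.

B: Lengths alone leave open how far each bond has changed. Which of the two has come further?

A: Here, GFN2-xTB gave charges and Wiberg bond orders. The transition state has a bond order of 0.44 for N3-C8 at the saddle and a bond order of 0.37 for C8-Br4.

B: N3-C6 is the ring bond next to the new one. What does it show?

A: The same structure has a bond order of 1.59 for N3-C6.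

B: Which partner gives electrons?

A: The substrate has given up charge at the saddle point, and the allyl bromide has taken up charge at the transition state.

B: How high does the barrier lie?

A: The measure is gas-phase electronic energy, from the complex of the two partners, except where stated. The coordinates and energies are those of OrbMol v2, which is a neural network potential. For this step the computation shows a barrier of 40.9 kcal/mol. The path was traced from one starting conformer. The potential was built to copy ωB97M-V in def2-TZVPD.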